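`N#CC[C@@H:5]1[CH2:6][C@H:10]2[CH:7]=[CH:2][C@@H:1]1[CH:3]=[CH:11]2>>N#CC[CH:5]=[CH2:6].[cH:10]1[cH:7][cH:2][cH:1][cH:3][cH:11]1`

`N#Cc1ccc([C@@H:5]2[CH2:6][C@H:10]3[CH:7]=[CH:2][C@@H:1]2[CH:3]=[CH:11]3)cc1>>N#Cc1ccc([CH:5]=[CH2:6])cc1.[cH:10]1[cH:7][cH:2][cH:1][cH:3][cH:11]1`

The two reactions drawn here belong to one class: read from left to right, each is a retro-Diels-Alder loss of an alkene from a bicyclooctadiene to an arene.

The single change between the two structures is the group on C5: a cyanomethyl group in the cyanomethyl member, a 4-cyanophenyl group in the 4-cyanophenyl member. In the cyanomethyl member, C5 is bonded to a methylene carbon that carries the cyano group. In the 4-cyanophenyl member, C5 is bonded to a carbon of a benzene ring, and the cyano group stands para to that carbon. C5 is itself a reacting atom, so the varied group sits directly on an atom that loses a bond. The rest of the reactant is common to both members. Each reactant is a bicyclic molecule with eight ring carbons: two bridgehead carbons joined by three bridges of two carbons each. The bridgeheads are C1 and C10. One bridge is the saturated C5-C6 unit, in which C5 bears the varied group and C6 is a methylene carbon. The other two bridges, C7-C2 and C3-C11, are each drawn as a double bond. In each reaction C10-C6 and C1-C5 break, and no bond forms between atoms that were apart. C5-C6 rises to a double bond, giving an alkene that keeps the varied group on C5. The six remaining ring carbons, C1, C2, C7, C10, C11 and C3, make up benzene, the second product of both reactions.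

For either member a barrier is the height above the reactant at its lowest located minimum; gaps of 1.0 kcal/mol or less are left uncalled; the barriers are given in electronic energy, in the gas phase; both levels use one set of geometries, optimised at B3LYP-D3(BJ)/def2-SVP.

The barriers at B3LYP-D3(BJ)/def2-SVP are 28.6 kcal/mol for the cyanomethyl member and 22.6 kcal/mol for the 4-cyanophenyl member; between the two lies a gap of 6.0 kcal/mol, the 4-cyanophenyl member being the lower.

The cyanomethyl member's barrier stands at 26.4 kcal/mol and the 4-cyanophenyl member's at 20.4 kcal/mol at B3LYP-D3(BJ)/def2-TZVP: the two lie 6.0 kcal/mol apart, and the 4-cyanophenyl member has the lower barrier.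

The change from B3LYP-D3(BJ)/def2-SVP to B3LYP-D3(BJ)/def2-TZVP moves the cyanomethyl member's barrier by -2.2 kcal/mol and the 4-cyanophenyl member's by -2.2 kcal/mol: taken as the 4-cyanophenyl member's barrier less the cyanomethyl member's, the gap is -6.0 kcal/mol before the change and after, the same to the tenth.

Taking the counted pairs of the class together, 130 pairs of 110 reactions, barriers move by 2.5 kcal/mol in the median, gaps by 0.2 kcal/mol, each taken without its sign; in eight of ten pairs the gap moves by 0.3 kcal/mol at most; taken over the 61 pairs whose gap is called at B3LYP-D3(BJ)/def2-SVP: the same order at B3LYP-D3(BJ)/def2-TZVP in 60, the other order in none, too close to call in 1; the class's count takes in this pair too.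

As for a further pair of this class, the gap at B3LYP-D3(BJ)/def2-SVP stands for the gap at B3LYP-D3(BJ)/def2-TZVP, give or take 0.3 kcal/mol in eight cases of ten; a single barrier is another matter: its median move, 2.5 kcal/mol, is at least twice the gap's, 0.2 kcal/mol; what is counted is what the change of level does to a pair's gap, not the error of either level.

Worked on this pair: a move of 0.0 kcal/mol, within the allowance of 0.3 kcal/mol; the order of the two holds, with the 4-cyanophenyl member the lower at B3LYP-D3(BJ)/def2-SVP as at B3LYP-D3(BJ)/def2-TZVP.

How often such an estimate holds was counted on some computed cases of the class; for further cases it may hold less often.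

B3LYP-D3(BJ)/def2-TZVP puts the barriers too low: on the same geometries ωB97M-V/def2-TZVP gives 35.6 kcal/mol for the cyanomethyl member and 31.3 kcal/mol for the 4-cyanophenyl member.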